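Which bonds are made and which change in `CC(C)C[C:2]([C:1](C)=[O:7])=[C:8]=[O:10].[CH2:5]=[O:4]>>CC(C)C[C:2]1=[C:1](C)[O:7][CH2:5][O:4][C:8]1=[O:10]`, how high is the barrier of this step, and what allowance does a next step of its class need?

As drawn, from left to right, this step is a [4+2] cycloaddition of an alpha-oxoketene with a carbonyl compound to a 1,3-dioxin-4-one.

O7-C5 and C8-O4 are the two bonds to be made, and no bond breaks outright: every pair of atoms bonded in the reactants stays bonded in the product. The first reactant, `C[C:1](=[O:7])[C:2](=[C:8]=[O:10])CC(C)C`, holds four of its reacting atoms in one chain. O7 is double-bonded to C1, C1 is singly bonded to C2, and C2 is double-bonded to C8, which is in turn double-bonded to O10. C1 bears a methyl group and C2 bears an isobutyl group; C8 has no substituent beyond C2 and O10. The second reactant, `[CH2:5]=[O:4]`, is formaldehyde: C5 is double-bonded to O4 and carries two hydrogens, and no other group sits on either atom.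

O7 therefore takes C5 as a new partner at one end of the chain, and C8 takes O4 at the other end. Within the chain, C1-C2 rises to a double bond, while O7-C1 and C2-C8 each drop to a single bond. C5-O4 also drops to a single bond. C8-O10 is drawn as a double bond on both sides of the arrow.

New in the product is a six-membered ring of O7, C5, O4, C8, C2 and C1. C5 is now a methylene carbon between two ring oxygens, C8 is a ring carbonyl carbon bearing O10, and the ring double bond C1-C2 carries the methyl and isobutyl groups.

Both barriers are electronic energies in the gas phase, counted from the separated molecules, on geometries from B3LYP-D3(BJ)/def2-SVP. At B3LYP-D3(BJ)/def2-SVP this step's barrier is 2.2 kcal/mol, at ωB97M-V/def2-TZVP 6.5 kcal/mol: a move by +4.3 kcal/mol. The 56 steps of its class computed alike show +4.6 kcal/mol in the median for that change, eight of ten between +3.6 kcal/mol and +5.5 kcal/mol: this step lies inside that span. A next step of this class computed alike: its barrier at B3LYP-D3(BJ)/def2-SVP plus the class's median, give or take 1.0 kcal/mol, is what to expect at ωB97M-V/def2-TZVP: it held in eight of ten or more of these steps. For this step the sum is 6.8 kcal/mol and the barrier at ωB97M-V/def2-TZVP 6.5 kcal/mol: 0.3 kcal/mol apart, within the allowance; taken as it is, the barrier at B3LYP-D3(BJ)/def2-SVP misses that at ωB97M-V/def2-TZVP by 4.3 kcal/mol; this step is one of the 56 steps counted.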